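`O=C(c1cc[c:6]([C:2](=O)[N:1]=[N+:8]=[N-:9])cc1)C(F)(F)F`

Look at the left side of the reaction before anything else. C2 carries a carbonyl oxygen and sits between the ring carbon C6 and the azide chain N1, N8, N9. On the ring, opposite C6, stands a trifluoroacetyl group. Here is the step as drawn: `O=C(c1cc[c:6]([C:2](=O)[N:1]=[N+:8]=[N-:9])cc1)C(F)(F)F>>[N:9]#[N:8].O=C(c1cc[c:6]([N:1]=[C:2]=O)cc1)C(F)(F)F`.

As drawn, from left to right, this step is a Curtius rearrangement.

What must change? C6-N1 forms, C6-C2 breaks and N1-N8 breaks, C2-N1 rises to a double bond, and N8 and N9 leave as dinitrogen.

How high should the climb be? The forecaster reasoned that the trifluoroacetyl group would withdraw density from the ring. It reasoned that the migrating carbon would then be a poorer donor toward the nitrogen, so the barrier should stand somewhat above that of the ring without this group. And what should the whole step release? The forecaster expected the strong triple bond of dinitrogen and the cumulated isocyanate to outweigh the loss of the weaker azide linkage and a carbon-carbon single bond. It expected a clearly exothermic step.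

Now you need a convention: energies are given in electronic energy at ωB97M-V/def2-TZVP//B3LYP-D3(BJ)/def2-SVP in the gas phase, unless something else is named, and a barrier is counted from the reactant at its lowest located minimum. The calculation places the saddle point at a barrier of 31.7 kcal/mol in electronic energy above the reactant at its lowest located minimum at ωB97M-V/def2-TZVP//B3LYP-D3(BJ)/def2-SVP in the gas phase. The blind forecast of 29.0 kcal/mol for the barrier in electronic energy above the reactant at its lowest located minimum at ωB97M-V/def2-TZVP//B3LYP-D3(BJ)/def2-SVP in the gas phase came out 2.7 kcal/mol too low.

So what happens as you change the kind of energy? Zero-point energy comes first, with a barrier of 28.4 kcal/mol in electronic energy with zero-point energy above the reactant at its lowest located minimum at ωB97M-V/def2-TZVP//B3LYP-D3(BJ)/def2-SVP in the gas phase. Enthalpy brings a barrier of 29.0 kcal/mol in enthalpy above the reactant at its lowest located minimum at ωB97M-V/def2-TZVP//B3LYP-D3(BJ)/def2-SVP in the gas phase. Free energy then stands at a barrier of 25.7 kcal/mol in free energy (harmonic, 1 atm) above the reactant at its lowest located minimum at ωB97M-V/def2-TZVP//B3LYP-D3(BJ)/def2-SVP in the gas phase.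

Grimme's treatment of low modes gives each vibration an entropy between that of a harmonic oscillator and that of a free rotor, the softer vibrations lying closer to the rotor, while zero-point energy and enthalpy stay harmonic. With that treatment you reach a barrier of 27.0 kcal/mol in free energy (low modes after Grimme, 1 atm) above the reactant at its lowest located minimum at ωB97M-V/def2-TZVP//B3LYP-D3(BJ)/def2-SVP in the gas phase. And the standard state? The harmonic treatment gives a barrier of 25.7 kcal/mol in free energy (harmonic, 1 M) above the reactant at its lowest located minimum at ωB97M-V/def2-TZVP//B3LYP-D3(BJ)/def2-SVP in the gas phase. Grimme's treatment gives a barrier of 27.0 kcal/mol in free energy (low modes after Grimme, 1 M) above the reactant at its lowest located minimum at ωB97M-V/def2-TZVP//B3LYP-D3(BJ)/def2-SVP in the gas phase.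

Now keep the geometries fixed and vary the method. What happens to the barrier? With the saddle point and the minima on both sides kept as optimised at B3LYP-D3(BJ)/def2-SVP, the barrier in electronic energy above the reactant at its lowest located minimum in the gas phase comes to 40.9 kcal/mol at B3LYP-D3(BJ)/def2-SVP, 34.0 kcal/mol at B3LYP-D3(BJ)/def2-TZVP, 45.9 kcal/mol at PBE0-D3(BJ)/def2-SVP, 43.3 kcal/mol at ωB97X-D/def2-SVP and 31.7 kcal/mol at ωB97M-V/def2-TZVP. Taken one at a time, set against B3LYP-D3(BJ)/def2-SVP, B3LYP-D3(BJ)/def2-TZVP//B3LYP-D3(BJ)/def2-SVP lowers the barrier, counted from the reactant at its lowest located minimum, by 6.9 kcal/mol, both in electronic energy in the gas phase. Next, set against B3LYP-D3(BJ)/def2-SVP, PBE0-D3(BJ)/def2-SVP//B3LYP-D3(BJ)/def2-SVP raises the barrier, counted from the reactant at its lowest located minimum, by 4.9 kcal/mol, both in electronic energy in the gas phase. Then, set against B3LYP-D3(BJ)/def2-SVP, ωB97X-D/def2-SVP//B3LYP-D3(BJ)/def2-SVP raises the barrier, counted from the reactant at its lowest located minimum, by 2.4 kcal/mol, both in electronic energy in the gas phase.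

Last, put a medium around the molecule. With the first solvent, going from the gas phase to a conductor-like polarizable continuum model of acetonitrile at B3LYP-D3(BJ)/def2-SVP, in electronic energy, lowers the barrier, counted from the reactant at its lowest located minimum, by 2.1 kcal/mol, and going from the gas phase to the SMD (solvation model based on density) continuum model of acetonitrile at B3LYP-D3(BJ)/def2-SVP, in electronic energy, lowers the barrier, counted from the reactant at its lowest located minimum, by 1.7 kcal/mol. With the other solvent, going from the gas phase to a conductor-like polarizable continuum model of toluene at B3LYP-D3(BJ)/def2-SVP, in electronic energy, lowers the barrier, counted from the reactant at its lowest located minimum, by 1.2 kcal/mol, and going from the gas phase to the SMD (solvation model based on density) continuum model of toluene at B3LYP-D3(BJ)/def2-SVP, in electronic energy, moves the barrier, counted from the reactant at its lowest located minimum, by 0.6 kcal/mol, which counts as about the same.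

Where does the step lead? The path ends with a reaction energy in electronic energy between the minima at the two ends of the path at ωB97M-V/def2-TZVP//B3LYP-D3(BJ)/def2-SVP in the gas phase that comes to -56.2 kcal/mol. The same path has a reaction energy in electronic energy between the minima at the two ends of the path at B3LYP-D3(BJ)/def2-SVP in the gas phase that comes to -48.3 kcal/mol. The two sides show a reaction energy in electronic energy between the separate, relaxed molecules of the two sides at ωB97M-V/def2-TZVP//B3LYP-D3(BJ)/def2-SVP in the gas phase that comes to -54.7 kcal/mol. The blind forecast of -20.0 kcal/mol for the reaction energy in electronic energy between the separate, relaxed molecules of the two sides at ωB97M-V/def2-TZVP//B3LYP-D3(BJ)/def2-SVP in the gas phase came out 34.7 kcal/mol too high.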